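`C[N:7]1[CH2:2][C@@H:5](C(F)(F)F)[C:8]1=O`

The bonds to settle are C5-C8, C2-N7, C5-C2 and N7-C8, all four of them bonds of the ring in the reactant: `C[N:7]1[CH2:2][C@@H:5](C(F)(F)F)[C:8]1=O>>C[N:7]=[C:8]=O.FC(F)(F)[CH:5]=[CH2:2]`.

As drawn, from left to right, this step is a [2+2] cycloreversion of a beta-lactam to an alkene and an isocyanate.

What is the reactant? It is `C[N:7]1[CH2:2][C@@H:5](C(F)(F)F)[C:8]1=O`, a neutral molecule with a four-membered ring of N7, C2, C5 and C8. N7 bears a methyl group and is bonded to C2 and C8. C2 is a methylene carbon between N7 and C5. C5 bears one hydrogen and the trifluoromethyl group, and it is the one stereocentre of the molecule. C8 is the carbonyl carbon, bonded to C5 and N7 and doubly bonded to its oxygen.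

Which bonds are lost? C5-C8 breaks, and C2-N7 breaks. These two ring bonds share no atom. The first joins the carbon with the trifluoromethyl group to the carbonyl carbon; the second joins the methylene carbon to the nitrogen. No bond forms between atoms that were apart in the reactant.

What happens to the other two ring bonds? C5-C2 rises to a double bond, and N7-C8 rises to a double bond. The carbon-oxygen bond at C8 is drawn double on both sides.

What comes out? One ring goes in, and two open-chain molecules leave, `C[N:7]=[C:8]=O` and `[CH2:2]=[CH:5]C(F)(F)F`, both neutral. C8 now bears two double bonds, one to N7 and one to oxygen. C5 now has a methylene end as its doubly bonded partner, and it is a stereocentre no longer.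

Both barriers count from the reactant at its lowest located minimum, at B3LYP-D3(BJ)/def2-SVP in the gas phase, with geometries and harmonic frequencies of that level; in this class one molecule passes through the saddle point.

Vibrations keep half a quantum each even at absolute zero: the zero-point energy; its change on the way to the saddle point goes into the barrier.

The barrier goes from 58.9 kcal/mol in electronic energy to 55.4 kcal/mol with zero-point energy: by -3.5 kcal/mol.

43 reactions counted for the class: a median correction of -3.3 kcal/mol, four in five between -3.5 kcal/mol and -2.5 kcal/mol.

Taking 3.3 kcal/mol off the electronic barrier of each of these reactions gave the one with zero-point energy to within 0.8 kcal/mol in at least four cases in five: the margin to keep.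

58.9 kcal/mol less 3.3 kcal/mol leaves 55.6 kcal/mol; computed: 55.4 kcal/mol; the gap, 0.2 kcal/mol, lies inside the margin.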